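I start from the drawing: `c1csc([C:7]#[N+:8][O-:6])c1.CC(=O)O[CH:3]=[CH2:1]>>CC(=O)O[C@@H:3]1[O:6][N:8]=[C:7](c2cccs2)[CH2:1]1`. Partner A is `[O-:6][N+:8]#[C:7]c1cccs1`, which bears O6, C7 and N8, and partner B is `[CH2:1]=[CH:3]OC(C)=O`, which bears C1 and C3. I look at the groups on the reacting atoms. A thiophene ring sits on C7. N8 stands between C7 and O6, and the formal charges lie on N8 and O6. On the other molecule, C3 carries the oxygen of the acetate group. C1 is a bare methylene end.

The step drawn here, read from left to right, is a 1,3-dipolar cycloaddition of a nitrile oxide to an alkene.

Now I list the bond changes. Two bonds must form: C7-C1 and O6-C3. C1-C3 drops to a single bond. As drawn, C7-N8 is triple on the left and double on the right. The new ring holds C3, O6, N8, C7 and C1, five atoms in all. C3 keeps its acetate group in that ring, and C7 keeps its thiophene ring.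

That leaves me with open questions. How long are the new contacts at the saddle point? Where does that point lie between the two ends? Which way does charge move? How high is the climb, and where does the step end?

I take the geometry next. The reacting atoms form a ring of five atoms at the transition state. The optimised structure has lengths of 2.17 Å for C7-C1 and 2.31 Å for O6-C3 at the transition state. The product has C7-C1 measuring 1.51 Å at the product end of the path and O6-C3 measuring 1.42 Å.

I need a scale now: the charges are IAO charges and the bond orders are of Wiberg's kind, in the IAO basis, at B3LYP-D3(BJ)/def2-SVP. How far has each new bond come? The saddle point carries C7-C1 with a bond order of 0.31 at the transition state and O6-C3 with a bond order of 0.21. C7-C1 has covered 31% of the way to its product bond order, and O6-C3 has covered 22% of the way to its product bond order. On average the two forming bonds stand at 26% of their change in bond order. The old framework there has C7-N8 with a bond order of 2.03, C1-C3 with a bond order of 1.60 and O6-N8 with a bond order of 1.39. That settles the position: the saddle point is early. I also check the path itself, and along the path the bonds change in one stage.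

Next I turn to the electrons. Which frontier pairing has the narrower spacing? The gap from the HOMO of partner A to the LUMO of partner B at B3LYP-D3(BJ)/def2-SVP, 5.8 eV, is larger than the gap from the HOMO of partner B to the LUMO of partner A at B3LYP-D3(BJ)/def2-SVP, 5.3 eV. Which partner gives charge at the saddle point? Partner B has given up 0.04 e of charge at the transition state, and partner A has taken up 0.04 e of charge at the transition state.

Now I come to the energy. For what comes next, here the level is ωB97M-V/def2-TZVP//B3LYP-D3(BJ)/def2-SVP in the gas phase, energies are told in electronic energy and a barrier is measured from the separated molecules, save where something else is named. How high is the climb? The calculation gives a barrier of 13.7 kcal/mol above the separated molecules, in electronic energy at ωB97M-V/def2-TZVP//B3LYP-D3(BJ)/def2-SVP in the gas phase. Where does the step end? I close the step with a -56.1 kcal/mol reaction energy between the separate, relaxed molecules of the two sides, in electronic energy at ωB97M-V/def2-TZVP//B3LYP-D3(BJ)/def2-SVP in the gas phase.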